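Start with the groups you can read off the reactant, `C[CH:8](C)/[C:1]([OH:2])=[CH:6]/C(N)=O`. C1 carries the hydroxyl oxygen O2 and, through C8, an isopropyl group; C8 bears two methyl groups and one hydrogen. C1 is doubly bonded to C6, and C6 carries one hydrogen and a primary amide group, so you are looking at an enol with an amide on its other carbon. And where does this molecule end up? Look at the product, `[H]/[O+:2]=[C-:1]\[CH:6](C(N)=O)[CH:8](C)C`. A carbon-carbon bond forms, a carbon-carbon bond breaks, a carbon-oxygen single bond becomes a double bond and a carbon-carbon double bond becomes a single bond: this pattern the step shares with the other members of its class, steps that start from one molecule, all from a public data set, all recomputed alike. The class takes in which changing bonds share an atom and leaves out all else in a structure; in size the members go up to 10 non-hydrogen atoms. Which atoms does that mean here? C8-C1 breaks and C8-C6 forms: the isopropyl group leaves C1 and attaches to the neighbouring carbon, C6. C1-O2 rises to a double bond, and C1-C6 drops to a single bond. What does the saddle point look like? There C1, C6 and C8 form a ring of three atoms, and O2 lies outside it. And what is new in the product? C6 now bears the isopropyl group beside its hydrogen, its amide group and C1. C1 has two neighbours, C6 and O2, and a formal negative charge, while O2 has a formal positive charge. Counted from the minimum at the reactant end of the path: electronic energies, gas phase, geometries from B3LYP-D3(BJ)/def2-SVP throughout. At B3LYP-D3(BJ)/def2-SVP this step's barrier is 95.8 kcal/mol, at ωB97M-V/def2-TZVP 94.3 kcal/mol: a move by -1.5 kcal/mol. The 73 steps of its class computed alike show -2.7 kcal/mol in the median for that change, eight of ten between -4.4 kcal/mol and -0.3 kcal/mol: this step lies inside that span. Add the class's median to a barrier at B3LYP-D3(BJ)/def2-SVP: in eight of ten or more of these steps the sum lay within 2.4 kcal/mol of the barrier at ωB97M-V/def2-TZVP; on a next step of the class allow for as much. Two distances for this step: 1.5 kcal/mol between its barriers at B3LYP-D3(BJ)/def2-SVP and at ωB97M-V/def2-TZVP as they stand, 1.2 kcal/mol once the median is added (93.1 kcal/mol): the latter is within the allowance. This step is one of the 73 steps counted.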